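Let us put on the board the bonds we have to make and the bonds we have to break, with the whole reaction as drawn: `C=C/[C:4](c1c(F)c(F)c(F)c(F)c1F)=[CH:8]\[CH:7]=[CH:2]/[CH3:3]>>C=C[C@@H:4](c1c(F)c(F)c(F)c(F)c1F)/[CH:8]=[CH:7]\[CH:2]=[CH2:3]`. H3-C4 forms and H3-C3 breaks. C3 is the methyl carbon at one end of a chain of five carbons, C3, C2, C7, C8 and C4. C4 stands at the other end and carries the pentafluorophenyl ring and a vinyl group. The double bonds of the chain have to answer to that move. C3-C2 rises to a double bond and C7-C8 rises to a double bond. C2-C7 drops to a single bond and C8-C4 drops to a single bond. We count the hydrogens on the two ends: C3 has three on the left and two on the right, and C4 has none on the left and one on the right. The ring and the vinyl group keep their bonds as drawn.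

As drawn, from left to right, this step is a [1,5]-sigmatropic hydrogen shift.

Now we turn to the calculation. The saddle point and the minima on both sides are optimised at B3LYP-D3(BJ)/def2-SVP, and every other level is a single point on those geometries. What does each change of level do to the barrier for taking H3 from C3 to C4? How high does that barrier stand at each level? And what energy separates the two sides at each of them? We leave these questions open until the calculation speaks.

Energies are given in electronic energy at B3LYP-D3(BJ)/def2-SVP in the gas phase, unless something else is named, and a barrier is counted from the reactant at its lowest located minimum.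

We take the shifts before the barriers, and we begin with the dispersion term. At B3LYP-D3(BJ)/def2-SVP, in electronic energy, the D3(BJ) dispersion term lowers the barrier, counted from the reactant at its lowest located minimum, by 3.0 kcal/mol. Then we keep the dispersion term and change the basis set. In electronic energy in the gas phase, the change from B3LYP-D3(BJ)/def2-SVP to B3LYP-D3(BJ)/6-31G(d)//B3LYP-D3(BJ)/def2-SVP raises the barrier, counted from the reactant at its lowest located minimum, by 1.2 kcal/mol. Next comes the remaining level on our list, which shares its basis set with the geometry's own level. In electronic energy in the gas phase, the change from B3LYP-D3(BJ)/def2-SVP to ωB97X-D/def2-SVP//B3LYP-D3(BJ)/def2-SVP moves the barrier, counted from the reactant at its lowest located minimum, by 0.7 kcal/mol, which counts as about the same.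

With the shifts on the board, we write down the barriers themselves, in the same order of levels, starting from the geometry's own level. The barrier in electronic energy above the reactant at its lowest located minimum in the gas phase, always with the saddle point and the minima on both sides as optimised at B3LYP-D3(BJ)/def2-SVP, comes to 41.5 kcal/mol at B3LYP-D3(BJ)/def2-SVP, 44.5 kcal/mol at B3LYP/def2-SVP, 42.7 kcal/mol at B3LYP-D3(BJ)/6-31G(d) and 42.2 kcal/mol at ωB97X-D/def2-SVP.

Now we set the two sides of the step against each other, H3 on C3 and the former H3 on C4. What separates them? We begin with a reaction energy in electronic energy between the separate, relaxed molecules of the two sides at B3LYP-D3(BJ)/def2-SVP in the gas phase that comes to 9.1 kcal/mol. Beside it we write a reaction energy in electronic energy between the separate, relaxed molecules of the two sides at B3LYP/def2-SVP//B3LYP-D3(BJ)/def2-SVP in the gas phase that comes to 9.7 kcal/mol. The next entry on the board is a reaction energy in electronic energy between the separate, relaxed molecules of the two sides at B3LYP-D3(BJ)/6-31G(d)//B3LYP-D3(BJ)/def2-SVP in the gas phase that comes to 9.4 kcal/mol. The column closes with a reaction energy in electronic energy between the separate, relaxed molecules of the two sides at ωB97X-D/def2-SVP//B3LYP-D3(BJ)/def2-SVP in the gas phase that comes to 7.6 kcal/mol.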